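I start with the drawing and read it atom by atom. I take the methoxycarbonyl member as one reaction: `COC(=O)[C:5](=[CH2:9])[CH2:2][O:4][C:6]#[N:7]>>COC(=O)[C:5]([CH2:9][N:7]=[C:6]=[O:4])=[CH2:2]`. C5 bears the methoxycarbonyl group. C5 is also bonded to two methylene carbons, C9 through a double bond and C2 through a single bond. C2 bears O4, O4 bears C6, and C6 ends in a triple bond to N7. So the cyano group hangs on oxygen, and that oxygen hangs on one methylene end. The other methylene end, C9, carries hydrogens alone.

Which bonds have to change? I compare the two sides. N7-C9 forms. O4-C2 breaks. C5-C9 drops to a single bond and C2-C5 rises to a double bond. C6-O4 rises to a double bond and N7-C6 drops to a double bond. I walk round N7, C6, O4, C2, C5 and C9: the reacting atoms form a ring of six atoms at the transition state. All five members share this, atom for atom.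

Now what differs. One position varies: the group on C5. C5 is one bond from C2 and one bond from C9, and it belongs to neither of the bonds that form or break. The group stays on C5 from reactant to product.

I sort the members by the atom bonded to C5. The methoxycarbonyl member joins C5 through a carbonyl carbon. The acetyl member, `[CH2:9]=[C:5]([CH2:2][O:4][C:6]#[N:7])C(C)=O`, does the same. The trimethylsilyl member, `[CH2:9]=[C:5]([CH2:2][O:4][C:6]#[N:7])[Si](C)(C)C`, joins C5 through silicon. The trifluoromethyl member, `[CH2:9]=[C:5]([CH2:2][O:4][C:6]#[N:7])C(F)(F)F`, and the tert-butyl member, `[CH2:9]=[C:5]([CH2:2][O:4][C:6]#[N:7])C(C)(C)C`, join C5 through a saturated carbon, one bearing three fluorines and the other three methyl groups. That gives me three groups, and I carry this sorting through everything below.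

Next come the energies. Does the atom bonded to C5 show up in the barrier? How high is the barrier in each member? Barriers are counted from the reactant at its lowest located minimum; unless something else is named they are given in electronic energy, in the gas phase, at ωB97M-V/def2-TZVP//B3LYP-D3(BJ)/def2-SVP. In rising order of the barrier in electronic energy above the reactant at its lowest located minimum at ωB97M-V/def2-TZVP//B3LYP-D3(BJ)/def2-SVP in the gas phase: the acetyl member, 18.7 kcal/mol, and the methoxycarbonyl member, 18.7 kcal/mol, and the tert-butyl member, 19.1 kcal/mol, and the trimethylsilyl member, 19.3 kcal/mol, and the trifluoromethyl member, 19.4 kcal/mol, about the same. Across all five I get a range of 0.7 kcal/mol between the lowest and the highest value of the barrier in electronic energy above the reactant at its lowest located minimum at ωB97M-V/def2-TZVP//B3LYP-D3(BJ)/def2-SVP in the gas phase in the series.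

I note that and turn to the other end of the path. Where does each product lie relative to its reactant? In rising order of the reaction energy in electronic energy between the separate, relaxed molecules of the two sides at ωB97M-V/def2-TZVP//B3LYP-D3(BJ)/def2-SVP in the gas phase: the trifluoromethyl member, -28.3 kcal/mol, and the acetyl member, -27.8 kcal/mol, and the methoxycarbonyl member, -27.6 kcal/mol, about the same; the tert-butyl member, -25.9 kcal/mol, and the trimethylsilyl member, -25.5 kcal/mol, about the same. I keep those two orders side by side and move on to the transition state itself.

Where on the path does it lie? The transition state is early in all five members. Now the two atom pairs that matter most to me. How far apart are N7 and C9 at that point? In rising order of the length of N7-C9 at the transition state: the acetyl member, 2.32 Å, and the methoxycarbonyl member, 2.33 Å, and the trifluoromethyl member, 2.33 Å, about the same; the tert-butyl member, 2.42 Å, and the trimethylsilyl member, 2.42 Å, about the same. And O4 and C2? In rising order of the length of O4-C2 at the transition state: the trifluoromethyl member, 1.96 Å, and the methoxycarbonyl member, 1.97 Å, and the acetyl member, 1.98 Å, about the same; the trimethylsilyl member, 2.02 Å, and the tert-butyl member, 2.04 Å, about the same.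

Distances are one measure, and I want a second one. I turn to bond orders. The bond orders are of Wiberg's kind, in the IAO basis, at B3LYP-D3(BJ)/def2-SVP. How far has each of the two bonds come in each group? I begin with a carbonyl carbon on C5: N7-C9 has made 22% of its change in bond order at the transition state of the methoxycarbonyl member, and O4-C2 has made 55% of its change in bond order. The other carbonyl group stands beside it: at the transition state of the acetyl member, O4-C2 is further along than N7-C9. Silicon on C5 is next: N7-C9 has made 19% of its change in bond order at the transition state of the trimethylsilyl member, and O4-C2 has made 58% of its change in bond order. The saturated carbons remain. N7-C9 has made 19% of its change in bond order at the transition state of the tert-butyl member, and O4-C2 has made 59% of its change in bond order. One member is left, with three fluorines on the carbon bonded to C5. At the transition state of the trifluoromethyl member, N7-C9 is less advanced than O4-C2.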